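Here is the step, as drawn: `c1(-c2cc(Cl)[c:5]([cH:9][c:1]2Oc2c(cc(cc2)S(=O)(Nc2ncns2)=O)C#N)F)ccnnc1.F[C:8](F)F>>[C:5]1(F)[C@H:9]([C:8](F)(F)F)[C:1](=C(C=C1Cl)c1cnncc1)Oc1ccc(S(Nc2sncn2)(=O)=O)cc1C#N`. The forecaster reasoned that the strong new bond should more than repay what the ring gives up. It expected a clearly exothermic step, and it concluded that the transition state should be early. What happens here is an addition of a small carbon radical to a ring carbon of a six-membered aromatic ring.

I read the structures next. The ring of the substrate has six members. C1 carries the ether oxygen, C5 carries fluorine, and C9, between them, carries hydrogen. C8 is the carbon of the trifluoromethyl radical. C9-C8 forms, and no bond breaks.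

What about the barrier? The forecaster judged the trifluoromethyl radical to be very reactive and electrophilic. It reasoned that the radical would seek electron density in the ring. The oxygen on C1 was thought to donate into the ring and to stabilise the developing radical at C1. The forecaster assumed that the chlorine and the pyridazine ring would lower the ring's nucleophilicity somewhat. It expected the free energy barrier to be dominated by the entropy lost when two separate species become one.

And the forming bond? The forecaster reasoned that an early transition state should leave C9-C8 well beyond its final length. It expected a distance typical of a highly reactive radical adding to a ring.

I turn to the calculation: the zero is the isolated molecules, with gas-phase free energy (low modes after Grimme, 1 atm and 298 K). Energies and geometries were taken from OrbMol v2 (a neural network potential).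

How high is the barrier? The computation finds a 14.8 kcal/mol barrier. The blind guess of 13.0 kcal/mol for the barrier came out 1.8 kcal/mol too low. The path started from a single initial conformer.

How do the two sides compare? I write down a reaction energy of -10.1 kcal/mol between the isolated, relaxed molecules of the two sides.

Now the geometry. C9 has two ring neighbours. As drawn, C9-C5 and C1-C9 each drop to a single bond. I take their lengths one picture at a time. I begin with C9-C5 measuring 1.38 Å at the start of the path and a C1-C9 distance of 1.38 Å at the reactant end of the path. I move on to a C9-C5 distance of 1.40 Å in the transition structure and a C1-C9 distance of 1.41 Å at the transition state. Then I write down a C9-C5 distance of 1.49 Å at the end of the path and a C1-C9 distance of 1.50 Å at the product end of the path.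

C9-C8 is the new bond. I add a C9-C8 distance of 1.54 Å at the end of the path. The question left is how far apart the two carbons stand in the saddle point. I read a C9-C8 distance of 2.20 Å in the transition structure. The guess of 2.30 Å for C9-C8 was 0.10 Å too long. The potential was trained to match ωB97M-V with def2-TZVPD. A shift fitted to DFT on steps of this kind raised the energy of the separated reactants by four tenths of a kcal/mol.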